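The case under discussion starts from `CC(=O)Oc1ccc(-[c:8]2[n:7][s:3][c:4](=O)[o:2]2)cc1`, which holds a five-membered ring of carbon, nitrogen, sulfur, carbon and oxygen. C8 is the ring carbon that carries the aryl group, and inside the ring it is bonded to N7 and to O2. C4 is the other ring carbon: it stands between S3 and O2 and bears a carbonyl oxygen outside the ring. S3 is bonded to N7 and to C4, so the sulfur and the nitrogen are neighbours. The aryl group at C8 is the one carbon substituent on the ring, and on its six-membered carbon ring an acetoxy group stands para to C8. That group is attached through its oxygen and lies several bonds away from C8.

The reaction as drawn is `CC(=O)Oc1ccc(-[c:8]2[n:7][s:3][c:4](=O)[o:2]2)cc1>>CC(=O)Oc1ccc([C:8]#[N+:7][S-:3])cc1.O=[C:4]=[O:2]`.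

One molecule goes in and two come out. Reading across the arrow, two ring bonds are lost: C8-O2 breaks and S3-C4 breaks. Cutting both divides the five ring atoms into a fragment of three, C8, N7 and S3, and a fragment of two, C4 and O2. In the fragment of two, C4-O2 rises to a double bond. The carbonyl oxygen stays on C4 and becomes the second oxygen of carbon dioxide. The fragment of three stays on the aryl group, and the bond from C8 to that group is retained. In the product C8-N7 is drawn as a triple bond, N7 bears a formal positive charge and S3 a formal negative charge. That fragment is a nitrile sulfide, with the nitrogen-sulfur bond of the ring still in place. No pair of atoms that is unbonded in the reactant ends up bonded in the products, so the step forms no new link between atoms. The acetoxy group appears unchanged on both sides of the arrow. What remains to be asked is how high the barrier stands on the path that joins these two ends.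

No structure was relaxed in a solvent: each number there rests on single points at the gas-phase geometries and is set against the gas phase; energies are electronic, at B3LYP-D3(BJ)/def2-SVP, the barrier counted from the minimum at the reactant end of the path; 0.5 kcal/mol or less counts as about the same. For this loss of carbon dioxide the calculation finds a barrier of 33.7 kcal/mol in the gas phase. In the conductor-like model acetonitrile lowers the barrier by 1.2 kcal/mol and toluene lowers it by 0.6 kcal/mol. In SMD acetonitrile lowers the barrier by 1.5 kcal/mol and toluene lowers it by 0.9 kcal/mol. The conductor-like model and SMD lie within 0.5 kcal/mol of each other in the barrier, for each solvent. Charges are IAO charges. The labelled atoms are, as drawn, C8, N7, S3, C4 and O2 of the ring: C8-O2 and S3-C4 break, C4-O2 rises to a double bond, and C8-N7 becomes the triple bond of the product. At the transition state the labelled atoms bear 0.19 e less charge, signs aside, than at the reactant end of the path. Take the 7,221 steps computed alike whose labelled atoms bear over 0.10 e less charge, signs aside, at the transition state: in every 100 of them acetonitrile in the conductor-like model lowers the barrier in 31, leaves it about the same in 37 and raises it in 32; this step is among the 31 with the lower barrier; in SMD acetonitrile lowers this step's barrier. This step's gas-phase barrier is better taken from ωB97M-V/def2-TZVP, which on the same geometries gives 41.2 kcal/mol.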